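`CCC[C@@:4]1(CC)[CH2:2][C:1](=O)[O:5]1`

The drawn reaction puts a propyl group, an ethyl group and the oxygen O5 on C4, and two hydrogens on the neighbouring C2: `CCC[C@@:4]1(CC)[CH2:2][C:1](=O)[O:5]1>>CCC[C:4](CC)=[CH2:2].O=[C:1]=[O:5]`. As drawn, from left to right, this step is a loss of carbon dioxide from a beta-lactone ([2+2] cycloreversion to an alkene). The reactant is a four-membered ring of three carbons and one oxygen. Reading round it, C4 is joined to C2, C2 to the carbonyl carbon C1, C1 to the ring oxygen O5, and O5 back to C4. C1 also carries a carbonyl oxygen outside the ring; this oxygen has no label, and its double bond to C1 stands on both sides of the arrow. C1 and O5 are the ester group of the lactone, and O5 is the ester oxygen on the tertiary carbon C4. C4 bears four different groups (propyl, ethyl, C2 and O5), so it is a stereocentre, and the drawing fixes its configuration. The propyl and ethyl groups are plain saturated chains with no heteroatom on them. Two ring bonds break: C2-C1 and C4-O5. These two lie opposite each other in the ring, so the ring opens into two fragments, one holding C2 and C4, the other holding C1 and O5. C2-C4, a single bond in the reactant, rises to a double bond, and O5-C1 rises to a double bond in the same step. No hydrogen changes its atom. What is new is an alkene with seven of the eight carbons, its C4 bearing the propyl and ethyl groups and its C2 two hydrogens, and a molecule of carbon dioxide, in which C1 holds O5 and the carbonyl oxygen by double bonds. With three neighbours, C4 is no stereocentre in the alkene. B3LYP-D3(BJ)/def2-SVP for energies, geometries and harmonic frequencies alike, an ideal gas at 298.15 K and 1 atm; in this class one molecule passes through the saddle point, and barriers count from the reactant at its lowest located minimum. From electronic to Gibbs free energy a barrier adds three changes: zero-point energy, thermal enthalpy, and entropy times minus the temperature. In electronic energy 32.6 kcal/mol, in free energy 29.4 kcal/mol: this reaction's correction comes to -3.2 kcal/mol. By itself the entropy term is -1.2 kcal/mol: on one molecule's way to the saddle point, translation and nearly all rotation stay as they were. 170 reactions of the class are counted: their median correction is -2.9 kcal/mol, and four of five run from -3.4 kcal/mol to -2.3 kcal/mol; here it lies inside that range. What to try on a further reaction of the class: take off 2.9 kcal/mol, allow a margin of 0.6 kcal/mol; at least four cases in five stayed inside that. Here: 29.7 kcal/mol with the median correction, 29.4 kcal/mol by the calculation: 0.3 kcal/mol apart, inside the margin.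

How often such an estimate holds was counted on some computed cases of the class; for further cases it may hold less often.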